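`C/[N:4]=[N+:7](\C)[N-:3]c1ccccc1.Cl[C:6]#[CH:1]>>C[N:4]1[N:7](C)[N:3](c2ccccc2)[CH:1]=[C:6]1Cl`

`C/[N:4]=[N+:7](\C)[N-:3]C1CCC1.Cl[C:6]#[CH:1]>>C[N:4]1[N:7](C)[N:3](C2CCC2)[CH:1]=[C:6]1Cl`

The pair shown is made of two reactions of a single class: from left to right as drawn, a 1,3-dipolar cycloaddition of an azimine to an alkyne each time.

Same in the phenyl member and the cyclobutyl member: the left-hand side holds two molecules, an open azimine chain N4, N7, N3 and an alkyne whose triple bond joins C6, bearing chlorine, to C1, bearing hydrogen. The chain has a methyl group on N4 and another on N7, a formal plus charge on N7 and a formal minus charge on N3. The right-hand side holds one molecule, a five-membered ring with the atoms in the sequence N4, N7, N3, C1, C6, and no formal charges. Two bonds are new on the right: N4-C6 forms, and N3-C1 forms. No connection between two atoms is lost entirely. What is gone is one bond's worth of N4-N7, which drops to a single bond, and one of C6-C1, which drops to a double bond. The one group that changes is the group on N3: a phenyl ring in the phenyl member, a cyclobutyl ring in the cyclobutyl member. On both sides it sits directly on N3, an atom whose bonds change: at the end of the chain on the left, and on the ring nitrogen that carries the new bond to C1 on the right.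

Only the medium changes; the reaction energies stay electronic and at B3LYP-D3(BJ)/def2-SVP; two reaction energies within 1.0 kcal/mol of each other are too close to call; otherwise the more negative one is named as the lower; the structures of reactants and products were optimised once, in the gas phase, and both media use them; either member's reaction energy is a difference between the separate, relaxed molecules of the two sides: right-hand side less left-hand side.

The reaction energies in the gas phase are -61.5 kcal/mol (the phenyl member) and -60.1 kcal/mol (the cyclobutyl member); the phenyl member's reaction energy is the lower of the two, by 1.4 kcal/mol.

The phenyl member's reaction energy in a conductor-like polarizable continuum model of toluene amounts to -59.2 kcal/mol, the cyclobutyl member's to -57.6 kcal/mol; the phenyl member's reaction energy is the lower of the two, by 1.6 kcal/mol.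

The cyclobutyl member's reaction energy less the phenyl member's equals the energy of an exchange on paper, in which the cyclobutyl member's reaction runs forwards and the phenyl member's backwards.

From the gas phase to the conductor-like model of toluene, +2.3 kcal/mol is the shift of the phenyl member's reaction energy and +2.5 kcal/mol that of the cyclobutyl member's; the difference was +1.4 kcal/mol and becomes +1.6 kcal/mol: a change of 0.2 kcal/mol.

The count for this class covers 570 pairs built from 377 reactions: the median shift of a reaction energy is 3.7 kcal/mol in size, the median change of a difference 0.8 kcal/mol; eight in ten differences change by 1.7 kcal/mol or less; a lower member is named in the gas phase in 447 pairs; in the conductor-like model of toluene that member stays lower in 423, gives way in none, and the call is too close in 24; this pair is part of that count.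

If the pair is a new one of this class, take the difference in the conductor-like model of toluene to be its value in the gas phase: within 1.7 kcal/mol of that value eight times out of ten; the lower member stays the lower in 423 of 447 pairs that can be ranked; one reaction energy alone shifts by 3.7 kcal/mol in the median, at least double the 0.8 kcal/mol of a difference; the 1.7 kcal/mol reflects how the differences scatter, not how accurate the continuum model is.

The rule, applied to this pair, misses by 0.2 kcal/mol, within the 1.7 kcal/mol allowed; in the gas phase as in the conductor-like model of toluene, the lower reaction energy belongs to the phenyl member.

How often such an estimate holds was counted on some computed cases of the class; for further cases it may hold less often.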